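Start from the drawing of `[CH2:1]=[CH:3]/[CH:7]=[CH:9]\[CH2:8]O[Si](C)(C)C`. A trimethylsilyloxy group hangs on C8, and C8 also carries the hydrogen H8 that is going to move. Next to C8 comes C9, which is doubly bonded to C7, and the drawn geometry of that double bond is cis. C7 is joined to C3, and C3 is doubly bonded to the terminal methylene carbon C1. The chain therefore runs C8, C9, C7, C3, C1, with oxygen at one end and an unsubstituted carbon at the other.

The labelled reaction is `C[Si](C)(C)O[CH2:8]/[CH:9]=[CH:7]\[CH:3]=[CH2:1]>>C[Si](C)(C)O/[CH:8]=[CH:9]/[CH:7]=[CH:3]\[CH3:1]`. H8-C8 breaks and H8-C1 forms. C8-C9 rises to a double bond and C9-C7 drops to a single bond. C7-C3 rises to a double bond and C3-C1 drops to a single bond. The product `C/C=C\C=C\O[Si](C)(C)C` has a methyl group where the methylene end was, and the oxygen now sits on a doubly bonded carbon.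

What would one make of this from the structures alone? The forecaster pictured the hydrogen passing from one chain end to the other in a single cyclic motion, and it reasoned that the path would therefore run in one stage. The forecaster argued that the two bonds to H8 are coupled through that one array, so it expected them to change together. The forecaster thought the cis double bond would bring the two chain ends near enough for the hydrogen to bridge them. To the forecaster the silyloxy group should help C8 give up its hydrogen, and the step should release energy, so it expected a barrier somewhat under that of the parent shift. The forecaster judged that the hydrogen would be roughly midway at the saddle point, and its guess for the transition state was central.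

Now along the computed path, with two conventions stated once. For the energies, barriers are counted from the minimum at the reactant end of the path; unless something else is named they are given in electronic energy, in the gas phase, at B3LYP-D3(BJ)/def2-SVP. For the bonding, the bond orders are of Wiberg's kind, in the IAO basis and the charges are IAO charges.

The thing to watch on the way up is H8 and its distance to each of its two carbons: at 28% of the stretch of the path in which the bonds change the electronic energy at B3LYP-D3(BJ)/def2-SVP in the gas phase is 18.7 kcal/mol above the minimum at the reactant end of the path, with H8-C1 at 1.77 Å (bond order 0.13), H8-C8 at 1.15 Å (0.79).

At the top of the climb the calculation finds a barrier of 27.4 kcal/mol in electronic energy above the minimum at the reactant end of the path at B3LYP-D3(BJ)/def2-SVP in the gas phase. A single-point energy on the same geometries gives a barrier of 32.3 kcal/mol in electronic energy above the minimum at the reactant end of the path at ωB97M-V/def2-TZVP//B3LYP-D3(BJ)/def2-SVP in the gas phase. Against the height of the climb, the blind forecast of 32.0 kcal/mol for the barrier in electronic energy above the minimum at the reactant end of the path at B3LYP-D3(BJ)/def2-SVP in the gas phase was 4.6 kcal/mol too high.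

Where along the bond changes does that top sit? The blind forecast that the transition state would be central holds: judged by how far the bond changes have come, the transition state is central.

Next, look at the same two distances close to the product end of the stretch: at 97% of the stretch of the path in which the bonds change the electronic energy at B3LYP-D3(BJ)/def2-SVP in the gas phase is 8.6 kcal/mol above the minimum at the reactant end of the path, with H8-C1 at 1.11 Å (bond order 0.89), H8-C8 at 2.00 Å (0.05).

On the shape of the whole path, the blind forecast that the path would run in one stage holds: along the path the bonds change in one stage.

That leaves the sequence of the two bonds to H8: the forecast that the two bonds would change together along the path is left without a verdict here.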